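`FC(F)(F)[C:9]1=[C:8](c2ccccc2Cl)[CH2:3][C:5](=[O:2])[CH2:6]1`

Notes to self on this ketone. C5 is the carbonyl carbon, double-bonded to O2, and its two ring neighbours are the methylene carbons C3 and C6. C3 is joined to C8, which carries the chlorophenyl group. C6 is joined to C9, which carries the trifluoromethyl group. C8 and C9 share the ring's double bond. Neither substituent sits on a carbon bonded to C5. The ring has five atoms.

The whole step as drawn: `FC(F)(F)[C:9]1=[C:8](c2ccccc2Cl)[CH2:3][C:5](=[O:2])[CH2:6]1>>[O+:2]#[C-:5].FC(F)(F)[C:9]([C:8](c1ccccc1Cl)=[CH2:3])=[CH2:6]`.

As drawn, from left to right, this step is a cheletropic loss of carbon monoxide from a cyclic ketone to a diene.

Reading the drawing: C3-C5 and C6-C5 break, and C5 leaves with O2. C3-C8 rises to a double bond, C9-C6 rises to a double bond, C5-O2 rises to a triple bond, and C8-C9 drops to a single bond.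

From the structures alone, the forecaster reasoned that the barrier would be set mainly by the cost of stretching two carbon-carbon single bonds before the new pi bonds could compensate. The forecaster guessed a figure for the barrier from that cost. The forecaster argued that the chlorophenyl group on C8 should give some conjugative help to the forming double bond to C3. It thought the trifluoromethyl group on C9 would help less. The forecaster concluded that C3-C5 would change before C6-C5. It reasoned that the new pi bonds would form only once both bonds to C5 were substantially broken. The forecaster concluded that the transition state would be late. The forecaster expected the whole change to run in one stage and without an intermediate.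

Now the path, from the reactant end. Barriers are counted from the minimum at the reactant end of the path; unless something else is named they are given in electronic energy, in the gas phase, at B3LYP-D3(BJ)/def2-SVP. Bond orders are Wiberg bond orders in the IAO basis and charges are IAO charges.

Watch C3-C5 and C6-C5: at 3% of the stretch of the path in which the bonds change the electronic energy at B3LYP-D3(BJ)/def2-SVP in the gas phase is 20.1 kcal/mol above the minimum at the reactant end of the path, with C3-C5 at 1.60 Å (bond order 0.90), C6-C5 at 1.59 Å (0.91).

Where does the transition state lie? The transition state comes at 52% of the stretch of the path in which the bonds change. What do C3-C5 and C6-C5 look like around there? At 50% of the stretch of the path in which the bonds change the electronic energy at B3LYP-D3(BJ)/def2-SVP in the gas phase is 55.4 kcal/mol above the minimum at the reactant end of the path, with C3-C5 at 2.12 Å (bond order 0.41), C6-C5 at 2.09 Å (0.43). The blind forecast that the transition state would be late does not hold: judged by how far the bond changes have come, the transition state is central.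

How high is the climb to the saddle point? The calculation arrives at a barrier in electronic energy above the minimum at the reactant end of the path at B3LYP-D3(BJ)/def2-SVP in the gas phase that comes to 55.4 kcal/mol. Beside it stands a barrier in electronic energy above the minimum at the reactant end of the path at ωB97M-V/def2-TZVP//B3LYP-D3(BJ)/def2-SVP in the gas phase that comes to 56.7 kcal/mol. On the height: the blind forecast of 47.0 kcal/mol for the barrier in electronic energy above the minimum at the reactant end of the path at B3LYP-D3(BJ)/def2-SVP in the gas phase was 8.4 kcal/mol too low.

Do C3-C5 and C6-C5 change together or one after the other? C3-C5 reaches half of its change at 46% of the stretch of the path in which the bonds change, and C6-C5 reaches half of its change at 47% of that stretch. C3-C5 and C6-C5 are about equally far along at the transition state. The blind forecast that C3-C5 would change before C6-C5 along the path stays open: the calculation does not settle it. As for the shape of the path, the forecast that the path would run in one stage holds: along the path the bonds change in one stage.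

Then C3-C5 and C6-C5 again: at 99% of the stretch of the path in which the bonds change the electronic energy at B3LYP-D3(BJ)/def2-SVP in the gas phase is 39.1 kcal/mol above the minimum at the reactant end of the path, with C3-C5 at 2.68 Å (bond order 0.05), C6-C5 at 2.67 Å (0.05). The point at 99% of that stretch is not the path's end: its energy stands 9.3 kcal/mol above the minimum at the product end of the path. The step carries a reaction energy in electronic energy between the minima at the two ends of the path at B3LYP-D3(BJ)/def2-SVP in the gas phase that comes to 29.8 kcal/mol. On the same geometries the more reliable ωB97M-V/def2-TZVP gives this step a reaction energy of +25.1 kcal/mol.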